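Two groups sit next to the reacting atoms in `CS(=O)(=O)[C:2]([CH:5]=[CH2:9])=[CH2:4].FC(F)C[CH:6]=[O:8]>>CS(=O)(=O)[C:2]1=[CH:5][CH2:9][O:8][C@@H:6](CC(F)F)[CH2:4]1`: a methylsulfonyl group on C2 and a difluoroethyl chain on C6. C2 is doubly bonded to the methylene end C4 and singly bonded to C5, whose double bond runs to C9. C6 carries one hydrogen and a double bond to O8.

Which bonds change? Two bonds form, C4-C6 and C9-O8. C4-C2, C5-C9 and C6-O8 each drop to a single bond, and C2-C5 rises to a double bond. The product carries a ring of six atoms that contains the oxygen O8, with the methylsulfonyl group still on C2.

As drawn, from left to right, this step is a hetero-Diels-Alder reaction of a diene with a heterodienophile.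

What shape does the path pass through? The saddle point and the minima on both sides were optimised at B3LYP-D3(BJ)/def2-SVP, and at the saddle point the reacting atoms form a ring of six atoms, with an exo shape. All other levels named here are single points on those geometries.

How high is the saddle point, and what separates the two sides? Energies are given in electronic energy at B3LYP-D3(BJ)/def2-SVP in the gas phase and a barrier is counted from the separated molecules, unless something else is named. For this step the calculation arrives at a barrier of 15.8 kcal/mol in electronic energy above the separated molecules at B3LYP-D3(BJ)/def2-SVP in the gas phase. Beside it stands a -32.9 kcal/mol reaction energy in electronic energy between the separate, relaxed molecules of the two sides at B3LYP-D3(BJ)/def2-SVP in the gas phase.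

What does B3LYP/6-31G(d) make of the same structures? On those geometries it has a barrier of 22.6 kcal/mol in electronic energy above the separated molecules at B3LYP/6-31G(d)//B3LYP-D3(BJ)/def2-SVP in the gas phase. For the two sides it has a -27.8 kcal/mol reaction energy in electronic energy between the separate, relaxed molecules of the two sides at B3LYP/6-31G(d)//B3LYP-D3(BJ)/def2-SVP in the gas phase. Going from B3LYP-D3(BJ)/def2-SVP to B3LYP/6-31G(d)//B3LYP-D3(BJ)/def2-SVP, in electronic energy in the gas phase, raises the barrier, counted from the separated molecules, by 6.8 kcal/mol.

And PBE0-D3(BJ)/def2-TZVP, a different functional with a triple-zeta basis set? Here the saddle point comes out with a barrier of 18.4 kcal/mol in electronic energy above the separated molecules at PBE0-D3(BJ)/def2-TZVP//B3LYP-D3(BJ)/def2-SVP in the gas phase. The two sides stand apart by a -37.2 kcal/mol reaction energy in electronic energy between the separate, relaxed molecules of the two sides at PBE0-D3(BJ)/def2-TZVP//B3LYP-D3(BJ)/def2-SVP in the gas phase. Going from B3LYP-D3(BJ)/def2-SVP to PBE0-D3(BJ)/def2-TZVP//B3LYP-D3(BJ)/def2-SVP, in electronic energy in the gas phase, raises the barrier, counted from the separated molecules, by 2.6 kcal/mol.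

What comes from M06-2X/6-311+G(d,p)? On the same geometries it yields a barrier of 21.8 kcal/mol in electronic energy above the separated molecules at M06-2X/6-311+G(d,p)//B3LYP-D3(BJ)/def2-SVP in the gas phase. With it comes a -34.8 kcal/mol reaction energy in electronic energy between the separate, relaxed molecules of the two sides at M06-2X/6-311+G(d,p)//B3LYP-D3(BJ)/def2-SVP in the gas phase. Going from B3LYP-D3(BJ)/def2-SVP to M06-2X/6-311+G(d,p)//B3LYP-D3(BJ)/def2-SVP, in electronic energy in the gas phase, raises the barrier, counted from the separated molecules, by 6.0 kcal/mol.

That leaves ωB97X-D/def2-SVP, which uses the basis set of the geometry's own level. The computed step has a barrier of 20.0 kcal/mol in electronic energy above the separated molecules at ωB97X-D/def2-SVP//B3LYP-D3(BJ)/def2-SVP in the gas phase. Its two sides show a -38.7 kcal/mol reaction energy in electronic energy between the separate, relaxed molecules of the two sides at ωB97X-D/def2-SVP//B3LYP-D3(BJ)/def2-SVP in the gas phase. Going from B3LYP-D3(BJ)/def2-SVP to ωB97X-D/def2-SVP//B3LYP-D3(BJ)/def2-SVP, in electronic energy in the gas phase, raises the barrier, counted from the separated molecules, by 4.2 kcal/mol.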